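`[CH:5]#[N+:1][S-:9].C/[N:2]=[CH:7]/CC(F)(F)F`

Two new bonds have to be made, from C5 and S9 of `[CH:5]#[N+:1][S-:9]` to C7 and N2 of `C/[N:2]=[CH:7]/CC(F)(F)F`, and no bond is drawn as breaking outright. In the dipole, C5 carries one hydrogen and is triply bonded to N1, and N1 is joined to S9, with the formal positive charge on N1 and the negative one on S9. In the imine, N2 bears a methyl group and is doubly bonded to C7, and C7 bears a trifluoroethyl group. Whatever the pairing, C7-N2 drops to a single bond, and C5-N1, drawn triple at the start, is drawn double at the end. The fork lies in which end of the dipole meets which end of the imine.

On the carbon to dipole carbon path, C5-C7 and S9-N2 are the new bonds, giving `C[N:2]1[S:9][N:1]=[CH:5][C@H:7]1CC(F)(F)F`. The carbon to dipole carbon path: this way round is one of two ways in which these two partners could add; calculation alone does not settle which way such partners take in an experiment. On the carbon to dipole sulfur path the pairing is crossed: C5-N2 and S9-C7 are the new bonds, giving `CN1C=NS[C@H]1CC(F)(F)F`. Both products hold a five-membered ring with one sulfur, two nitrogens and two carbons in it. In `CN1SN=C[C@H]1CC(F)(F)F` the sulfur is bonded to two nitrogens, in `CN1C=NS[C@H]1CC(F)(F)F` to a nitrogen and a carbon. Two questions are open. How far have the new bonds come at each transition state, and which of the two paths has the lower barrier?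

Take the carbon to dipole carbon path. Its saddle point has C5-C7 at 2.12 Å and S9-N2 at 2.57 Å at the transition state of the carbon to dipole carbon path. For the progress of the bonds, bond orders are Wiberg bond orders in the IAO basis, at B3LYP-D3(BJ)/def2-SVP. Read that way, the two forming bonds have made 34% of their change in bond order on average at the transition state of the carbon to dipole carbon path. The carbon to dipole sulfur path joins other atom pairs: carbon to nitrogen and sulfur to carbon, in place of carbon to carbon and sulfur to nitrogen. Its saddle point has C5-N2 at 2.05 Å and S9-C7 at 2.98 Å at the transition state of the carbon to dipole sulfur path. Read the same way, the two forming bonds have made 22% of their change in bond order on average.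

Now the energies. What follows is electronic energy at ωB97M-V/def2-TZVP on geometries from B3LYP-D3(BJ)/def2-SVP in the gas phase wherever nothing else is named, with each barrier counted from the separated molecules. Set side by side, from the carbon to dipole carbon path to the carbon to dipole sulfur path the barrier in electronic energy above the separated molecules at ωB97M-V/def2-TZVP//B3LYP-D3(BJ)/def2-SVP in the gas phase goes down by 11.9 kcal/mol, from 16.0 kcal/mol to 4.1 kcal/mol. On these barriers, the carbon to dipole sulfur path is favoured over the carbon to dipole carbon path, of the paths computed. A second pair of barriers comes from the geometry calculations themselves: the barrier in electronic energy above the separated molecules at B3LYP-D3(BJ)/def2-SVP in the gas phase on the carbon to dipole carbon path, 10.1 kcal/mol, is higher than that on the carbon to dipole sulfur path, -0.2 kcal/mol.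

How do the two products compare with the starting molecules? In the calculation, the reaction energy in electronic energy between the separate, relaxed molecules of the two sides at ωB97M-V/def2-TZVP//B3LYP-D3(BJ)/def2-SVP in the gas phase on the carbon to dipole sulfur path, -49.0 kcal/mol, is lower than that on the carbon to dipole carbon path, -38.5 kcal/mol.

That leaves the transition states themselves. As for their place along the reaction, the transition state is early in both paths. The balance between the two new bonds of each path comes next: the synchronicity at the transition state of the carbon to dipole sulfur path, 0.74, is smaller than that at the transition state of the carbon to dipole carbon path, 0.89.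

Does the mean share of change in bond order made by the forming bonds go along with the barrier in this pair?

In this pair the lower barrier in electronic energy above the separated molecules at ωB97M-V/def2-TZVP//B3LYP-D3(BJ)/def2-SVP in the gas phase goes with the smaller mean share of their change in bond order that the two forming bonds have made at the transition state.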